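`O=S(=O)(c1ccccc1)[N:1]=[N+:6]=[N-:7].FC(F)(F)[C:9]#[CH:3]>>O=S(=O)(c1ccccc1)[n:1]1[n:6][n:7][c:9](C(F)(F)F)[cH:3]1`

`C=CC[N:1]=[N+:6]=[N-:7].FC(F)(F)[C:9]#[CH:3]>>C=CC[n:1]1[n:6][n:7][c:9](C(F)(F)F)[cH:3]1`

As drawn, from left to right, either reaction is a 1,3-dipolar cycloaddition of an azide to an alkyne.

One thing differs between the two structures: the group on N1. The phenylsulfonyl member carries a phenylsulfonyl group there, with the sulfur attached straight to N1, two oxygens on that sulfur and a benzene ring as its remaining substituent. The allyl member carries an allyl group there, attached through its methylene carbon, with a carbon-carbon double bond at the end of the chain that takes no part in the reaction as drawn. Each azide is a chain of three nitrogens: N1 holds the group, N6 stands in the middle and N7 is the free end. The alkyne partner is common to both reactions, a terminal alkyne in which C3 bears the hydrogen and C9 bears a trifluoromethyl group. For both members, two new bonds form, N1-C3 and N7-C9. No bond is drawn as breaking: C3, C9 and the azide nitrogens all stay connected as they were. The changed group sits directly on N1, an atom that gains a bond. Each product holds a five-membered triazole ring. That ring runs N1, N6, N7, C9, C3 and back to N1. The group from the azide stays on N1, the trifluoromethyl group stays on C9, and C3 keeps its hydrogen.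

The zero of both barriers is the separated molecules; the kind of energy and the medium stay the same throughout: electronic energy, in the gas phase; a gap is called only where it is larger than 1.0 kcal/mol; the geometries come from B3LYP-D3(BJ)/def2-SVP for both levels.

The phenylsulfonyl member's barrier stands at 20.1 kcal/mol and the allyl member's at 17.7 kcal/mol at M06-2X/def2-TZVP, a gap of 2.4 kcal/mol with the allyl member as the lower.

At ωB97M-V/def2-TZVP, the phenylsulfonyl member has a barrier of 17.6 kcal/mol and the allyl member one of 15.9 kcal/mol; the allyl member's is the lower by 1.7 kcal/mol.

Set against M06-2X/def2-TZVP, ωB97M-V/def2-TZVP moves the phenylsulfonyl member's barrier by -2.5 kcal/mol and the allyl member's by -1.8 kcal/mol; the allyl member's barrier less the phenylsulfonyl member's makes a gap of -2.4 kcal/mol before the change and of -1.7 kcal/mol after, a move of 0.7 kcal/mol.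

For the 420 pairs counted in this class, which 327 reactions make up, a barrier's move has a median size of 2.6 kcal/mol, a gap's move one of 0.1 kcal/mol, and eight of ten gaps move by no more than 0.3 kcal/mol; where the gap is called at M06-2X/def2-TZVP, in 229 pairs, the order holds at ωB97M-V/def2-TZVP in 217, turns in none and is too close to call in 12; the count holds this pair too.

Should a further pair of this class come up, carry the gap over from M06-2X/def2-TZVP to ωB97M-V/def2-TZVP unchanged and allow 0.3 kcal/mol, which covers eight cases of ten; against a gap's 0.1 kcal/mol, a barrier's own median move is 2.6 kcal/mol: twice as much or more; how true either level is lies outside these numbers.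

This pair's own move of the gap, 0.7 kcal/mol, lies beyond the 0.3 kcal/mol of eight in ten; the allyl member has the lower barrier at M06-2X/def2-TZVP and at ωB97M-V/def2-TZVP alike: the order holds.

How often such an estimate holds was counted on some computed cases of the class; for further cases it may hold less often.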